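Bonds first, and I read them off this drawing. `CSc1scc2c1[C:5](=[O:3])CCC2.[RuH2:6]<-1<-2(<-[P](C)(CC[NH:4]1CC[P]2(C)C)C)<-[C-]#[O+]>>CSc1scc2c1[C@@H:5]([O-:3])CCC2.[RuH+:6]<-1<-2(<-[P](C)(C)CC[NH:4]1CC[P]2(C)C)<-[C-]#[O+]`. In the drawing C5-H6 forms while Ru6-H6 breaks. What happens here is the shift of a hydride from a pincer complex of ruthenium to a carbonyl group, as far as the ion pair. H6 is the hydride, C5 is the carbonyl carbon of a ketone, and O3 is its oxygen. The ketone sits in a six-membered ring fused to a thiophene, and the thiophene carries a methylthio group. The neural network potential OrbMol v2 yielded both geometries and energies. Now I turn to the metal. The ligands on Ru6 at the start include carbon monoxide and an amine pincer with two dimethylphosphino arms. An arrow in the drawing is a bond whose two electrons come from the ligand. N4 carries H4, and Ru6 holds a further hydride besides H6, which it keeps at the end. C5-O3 starts as a carbonyl and ends as an alkoxide.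

The drawing leaves me some questions. Do the two molecules begin apart? At the start the two molecules form a single complex. Does H6 part from Ru6 entirely at the end? Though it is not drawn, at the end H6 is still held by Ru6 as well. Where does O3 land once it carries the charge? The step ends at an ion pair, in which O3 is held by H4 on N4. What can I say about the shape at the two ends? Bond lengths at the start and the end are left out, as too few were checked.

How far has H6 travelled at the saddle point? C5-H6 stands at 1.58 Å at the saddle point, and at the transition state Ru6-H6 stands at 1.76 Å. What is the path of H6 like there? The angle Ru6-H6-C5 measures 144° in the transition state. Has O3 met H4 yet? At the saddle point O3···H4 stands at 1.92 Å, and at the transition state N4-H4 stands at 1.03 Å. How does that contact look? At the transition state the angle N4-H4-O3 comes to 147°. What about the carbonyl and the pincer nitrogen? At the transition state O3-C5 stands at 1.26 Å, and at the transition state Ru6-N4 reads 2.18 Å.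

I want the energies now. OrbMol v2 was fitted to ωB97M-V/def2-TZVPD; a small network taught at this level on similar steps corrected its electronic energies. Electronic energies hold no zero-point energy, and a hydrogen moves in this step. Barriers count from the first minimum, in gas-phase electronic energy. The forward way carries a barrier that comes to 12.9 kcal/mol. One conformer and arrangement of the partners was followed, and a lower one may exist. The step ends 11.4 kcal/mol above its start. In one direction, forward or back, the barrier is near the error of the method. One limit remains for me. Only this one step of the cycle was calculated.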